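To the forecaster, the two structures would join in a single act, with both new bonds made at once and a five-membered ring left behind. The forecaster reasoned that the unsubstituted alkene could bring no bias of its own, so that any unevenness at the saddle point should come from the three-atom component. It thought the chlorine-bearing carbon to be the readier of the two termini. The forecaster argued that the phenyl group would spread the negative charge of the terminal nitrogen into the arene and would also stand in the way there. From this it reasoned that the carbon-carbon contact should be the tighter one at the saddle point, while the nitrogen-carbon contact should remain more open. On the barrier, the forecaster thought the electronic climb would be small, since the three-atom component was thought to be high in energy and easy to bend. The forecaster reasoned that bringing two free molecules into one would cost translational and rotational freedom, so that the free energy of activation should stand well above the electronic one. The forecaster judged that partial bonds of such length, in a reaction it thought to release energy, should mark an early saddle point.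

The drawn structures fix the bookkeeping. The reaction is `Cl[C:8]#[N+:5][N-:3]c1ccccc1.[CH2:6]=[CH2:4]>>Cl[C:8]1=[N:5][N:3](c2ccccc2)[CH2:4][CH2:6]1`, and partner A is `Cl[C:8]#[N+:5][N-:3]c1ccccc1`, which bears N3, N5 and C8, and partner B is `[CH2:6]=[CH2:4]`, which bears C4 and C6. The bonds C8-C6 and N3-C4 form, which closes a five-membered ring in the product `Cl[C:8]1=[N:5][N:3](c2ccccc2)[CH2:4][CH2:6]1`. C8 bears the chlorine and N3 bears the phenyl group, with N5 between them; C4 and C6 are the two methylene ends of partner B.

Geometry comes next. In the calculation, the path runs in one stage, and the reacting atoms form a ring of five atoms at the transition state. The optimised saddle point has C8-C6 measuring 2.42 Å at the transition state, against C8-C6 measuring 1.51 Å at the product end of the path. On this carbon-carbon distance, the blind forecast of 2.20 Å for C8-C6 at the transition state came out 0.22 Å too short. The other contact is found as N3-C4 measuring 2.54 Å, and the same pair of atoms ends as N3-C4 measuring 1.47 Å at the product end of the path. The blind forecast of 2.50 Å for N3-C4 at the transition state came out 0.04 Å too short, which counts as a hit.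

How far the electrons have moved is a separate question from distance, and here charges are IAO charges and bond orders are Wiberg bond orders in the IAO basis, at B3LYP-D3(BJ)/def2-SVP. The computed bond orders say that the bond order of C8-C6 at the transition state, 0.20, and that of N3-C4, 0.15, are about the same. Within the two partners, the saddle point retains a C8-N5 bond order of 2.01 at the transition state, a C6-C4 bond order of 1.80 and an N5-N3 bond order of 1.43. Expressed as progress, on average the two forming bonds stand at 17% of their change in bond order. Regarding the place of the saddle point along the path, the blind forecast that the transition state would be early holds: the saddle point is early.

The energies remain, and for them what follows is free energy (low modes after Grimme, 1 atm) at ωB97M-V/def2-TZVP on geometries from B3LYP-D3(BJ)/def2-SVP in the gas phase wherever nothing else is named, with each barrier counted from the separated molecules. The price of reshaping the two molecules is split unevenly: the electronic distortion energy of partner B at B3LYP-D3(BJ)/def2-SVP in the gas phase, 1.1 kcal/mol, is smaller than that of partner A, 6.3 kcal/mol. Set against that cost is an electronic interaction energy of -8.3 kcal/mol between the two distorted partners at the transition state at B3LYP-D3(BJ)/def2-SVP in the gas phase. The electronic result at the geometry level is a barrier of -0.8 kcal/mol in electronic energy above the separated molecules at B3LYP-D3(BJ)/def2-SVP in the gas phase. Ring closure comes with a -59.9 kcal/mol reaction energy in free energy (low modes after Grimme, 1 atm) between the separate, relaxed molecules of the two sides at ωB97M-V/def2-TZVP//B3LYP-D3(BJ)/def2-SVP in the gas phase. The height of the step itself comes out as a barrier of 15.1 kcal/mol in free energy (low modes after Grimme, 1 atm) above the separated molecules at ωB97M-V/def2-TZVP//B3LYP-D3(BJ)/def2-SVP in the gas phase. For that quantity, the blind forecast of 22.0 kcal/mol for the barrier in free energy (low modes after Grimme, 1 atm) above the separated molecules at ωB97M-V/def2-TZVP//B3LYP-D3(BJ)/def2-SVP in the gas phase came out 6.9 kcal/mol too high.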